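I start with what is drawn: `C1CC[C@H](N1C(=O)[C@@H]([C@@H](C(=O)NO)[OH:6])CCCC)C(=O)N1CCCC1.C[C:9](=O)[n+:4]1cn(cc1)C.[O-:8]C(=O)C(C)C>>C([C@@H]([C@@H](C(=O)NO)[O:6][C:9](C)=O)CCCC)(=O)N1CCC[C@H]1C(=O)N1CCCC1.C(C(=O)[OH:8])(C)C.c1[n:4]cn(c1)C`

Three partners stand on the left. The substrate has a hydroxyl group, O6 with its hydrogen H6. The carbon bearing O6 also bears a carbonyl group whose nitrogen carries a hydroxyl group. Further along, the substrate has a butyl chain and two five-membered rings that hold nitrogen. The acetyl methylimidazolium has its acetyl carbon C9 bonded to the ring nitrogen N4, and it bears a positive charge. The isobutyrate bears a negative charge, and O8 is its reacting oxygen. On the right, O6 is bonded to C9, the former H6 sits on O8, and the ring has lost its acetyl group. No formal charge remains there.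

The drawing shows an acyl transfer from an acyl imidazolium ion to an alcohol, with a carboxylate taking the proton.

I fix the changes: O6-C9 forms, H6-O8 forms, C9-N4 breaks, O6-H6 breaks.

Now the forecast. The forecaster was given the structures, the bonds that change, the method and the questions, and no number. The forecaster reasoned that the acetyl methylimidazolium would be a very good acyl donor. The forecaster expected its charged ring to make the carbon-nitrogen bond long and weak. The forecaster thought the step would be strongly downhill in the gas phase, since an ion pair is neutralised. The forecaster assumed that the reactants would be a tightly bound ion pair. It reasoned that part of this stabilisation would be given up as charge shifted. The forecaster concluded that the barrier should lie below that of an uncatalysed ester formation and should not be negligible.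

The lengths came next. The forecaster reasoned that an excellent leaving group and a strongly exothermic step should give a fairly early transition state with respect to oxygen attack. The forecaster expected O6-C9 to remain long there. It expected C9-N4 to be stretched moderately beyond its long starting value. The forecaster thought a tetrahedral carbon would loosen the bond to the cationic ring as the proton left the alcohol.

I turn to the energies. Coordinates and energies were obtained with a neural network potential named OrbMol v2. The potential was trained to match ωB97M-V/def2-TZVPD. Every electronic energy includes a correction from a small network taught on like steps at the potential's target DFT level. Numbers mean gas-phase electronic energy, counted from the reactant-side minimum; at the reactant end the molecules form one complex.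

The calculation shows a barrier that comes to 10.4 kcal/mol. Concerning the height, the blind forecast of 11.0 kcal/mol for the barrier lies 0.6 kcal/mol over the calculated value. For the step as a whole I note a reaction energy of -11.1 kcal/mol from one end of the path to the other, the products staying together as one complex. One conformer and arrangement of the partners was followed, and a lower one is not ruled out.

I take the proton now. In the reactant I find O6-H6 at 1.00 Å at the path's start. The saddle point has O6-H6 at 1.31 Å at the saddle and H6-O8 at 1.13 Å at the transition state. In the product I find H6-O8 measuring 0.98 Å in the path's last minimum.

Wiberg bond orders were computed with GFN2-xTB. For the proton's two partners I write down an O6-H6 bond order of 0.29 at the saddle point and an H6-O8 bond order of 0.54.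

I go to the acetyl carbon. The product has O6-C9 at 1.36 Å at the product end. The saddle point carries an O6-C9 bond order of 0.34. The optimised structure there has O6-C9 at 1.93 Å in the transition structure. The guess of 1.82 Å for O6-C9 is 0.11 Å shorter than the calculated value.

One bond remains, the one to the ring. The reactant has a C9-N4 distance of 1.46 Å at the path's reactant end. The saddle point carries a C9-N4 bond order of 0.83. Its computed geometry has C9-N4 at 1.51 Å at the saddle. The guess of 1.62 Å for C9-N4 is 0.11 Å longer than the calculated value. Zero-point energy is not part of the electronic energies, and a hydrogen moves in this step. The drawing leaves out a hydrogen bond from a hydrogen on nitrogen that stays on its atom to O8, present at all three points. At the end of this path the imidazole has left the carbon; a shallow tetrahedral adduct on the way is not ruled out at the reference level.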